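The question is what happens when `N#CCC(=O)N=[N+]=[N-]` loses dinitrogen and gives `N#CCN=C=O`: which bonds change, how high the barrier stands and what the transition state looks like.

The forecaster could see the structures, the bonds that change, the level and the medium, and it could see no number of the calculation. The structures can be read by anyone. In `N#C[CH2:5][C:8](=O)[N:1]=[N+:7]=[N-:4]` the carbonyl carbon C8 holds the oxygen, the methylene carbon C5 and the azide chain, which runs from N1 through N7 to N4. The cyano group stands on C5. In `N#C[CH2:5][N:1]=[C:8]=O` C5 is bonded to N1, and C8 stands between N1 and the oxygen, while N7 and N4 leave as dinitrogen. Three bonds therefore form or break: C5-N1 forms, C5-C8 breaks and N1-N7 breaks. Alongside these, C8-N1 rises to a double bond, and N7-N4, drawn double in the azide, ends as the triple bond of dinitrogen.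

The forecaster reasoned that the nitrogen-nitrogen bond would have to stretch before the migrating carbon could engage N1. The forecaster argued that the cyano group would draw electron density from C5 and make it a poorer migrating group than a plain alkyl. From these two arguments the forecaster inferred a single figure for the free energy barrier. For the geometry, the forecaster expected N1-N7 to be stretched past a normal single bond at the transition state. It expected the forming C5-N1 to be still long there. The forecaster judged bond breaking advanced and bond formation partial, and it concluded that the transition state would be central.

The first quantity to settle is the height of the barrier. What follows is free energy (harmonic, 1 M) at ωB97M-V/def2-TZVP on geometries from B3LYP-D3(BJ)/def2-SVP in the gas phase wherever nothing else is named, with each barrier counted from the minimum at the reactant end of the path. In the calculation, with the saddle point and the minima on both sides kept as optimised at B3LYP-D3(BJ)/def2-SVP, the barrier in free energy (harmonic, 1 M) above the minimum at the reactant end of the path in the gas phase comes to 33.7 kcal/mol at B3LYP-D3(BJ)/def2-SVP, 28.7 kcal/mol at B3LYP-D3(BJ)/6-31G(d), 29.2 kcal/mol at M06-2X/def2-TZVP, 30.4 kcal/mol at ωB97X-D/def2-TZVP and 25.1 kcal/mol at ωB97M-V/def2-TZVP. The blind forecast of 28.0 kcal/mol for the barrier in free energy (harmonic, 1 M) above the minimum at the reactant end of the path at ωB97M-V/def2-TZVP//B3LYP-D3(BJ)/def2-SVP in the gas phase lies 2.9 kcal/mol over the calculated value.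

How far does a continuum medium move this barrier? Going from the gas phase to the SMD (solvation model based on density) continuum model of acetonitrile at B3LYP-D3(BJ)/def2-SVP, in electronic energy, moves the barrier, counted from the reactant at its lowest located minimum, by 0.8 kcal/mol, which counts as about the same. Going from the gas phase to the SMD (solvation model based on density) continuum model of toluene at B3LYP-D3(BJ)/def2-SVP, in electronic energy, moves the barrier, counted from the reactant at its lowest located minimum, by 0.4 kcal/mol, which counts as about the same.

Back in the gas phase, the step as drawn comes with a reaction energy of -57.5 kcal/mol in free energy (harmonic, 1 M) between the minima at the two ends of the path at ωB97M-V/def2-TZVP//B3LYP-D3(BJ)/def2-SVP in the gas phase. The path has a single stage.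

The transition state comes next. The calculation locates a saddle point with a single imaginary frequency of 527i cm-1. Which stretching carries that mode? N1-N7 makes up 70% of the stretching of the three forming and breaking bonds in the imaginary mode; C5-N1 makes up 22% of the stretching of the three forming and breaking bonds in the imaginary mode; C5-C8 makes up 7% of the stretching of the three forming and breaking bonds in the imaginary mode.

Now the three bonds one at a time, beginning with the link inside the azide chain. That link starts from N1-N7 at 1.24 Å at the reactant end of the path and reaches N1-N7 at 1.84 Å at the transition state. The forecast of 1.70 Å for N1-N7 is 0.14 Å shorter than the calculated value and counts as a hit.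

For the bond being made, the optimised structures have C5-N1 at 1.43 Å at the product end of the path and C5-N1 at 2.16 Å at the transition state. The forecast of 2.05 Å for C5-N1 is 0.11 Å shorter than the calculated value and counts as a hit.

The remaining bond comes with C5-C8 at 1.52 Å at the reactant end of the path and C5-C8 at 1.64 Å at the transition state.

Lengths alone leave open how far each bond has come, and the next measure is the bond order, where charges are IAO charges and bond orders are Wiberg bond orders in the IAO basis, at B3LYP-D3(BJ)/def2-SVP. The saddle point carries C5-N1 with a bond order of 0.18 at the transition state, C5-C8 with a bond order of 0.71 and N1-N7 with a bond order of 0.44. Beside them stand C8-N1 with a bond order of 1.46 and N7-N4 with a bond order of 2.90. The atom that departs with dinitrogen has a charge of 0.36 e on N7 at the reactant end of the path and a charge of 0.13 e on N7 at the transition state, and the atom that stays behind has a charge of -0.32 e on N1 at the reactant end of the path and a charge of -0.24 e on N1 at the transition state.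

Put as progress, N1-N7 stands at 69% of its change in bond order, while C5-N1 stands at 17% of its change in bond order and C5-C8 stands at 25% of its change in bond order. The bond order of C5-C8 at the transition state, 0.71, is larger than that of N1-N7, 0.44. At the transition state, N1-N7 is further along than C5-N1, and at the transition state, C5-C8 is less advanced than N1-N7. Along the path C5-N1 lags behind N1-N7, and along the path C5-C8 lags behind N1-N7. The three forming and breaking bonds have made 37% of their change in bond order on average at the transition state. The blind forecast that the transition state would be central does not hold: the transition state is early.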